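The structures in `CS(=O)(=O)[N:8]=[N+:6]=[N-:2].COC(=O)[CH:5]=[CH2:1]>>COC(=O)[C@H:5]1[N:2]=[N:6][N:8](S(C)(=O)=O)[CH2:1]1` carry a sulfonyl group on N8, one terminus of the azide chain, while N2 at the other terminus bears no substituent. On the alkene, an ester group sits on C5 and C1 is a methylene end. The new bonds N8-C1 and N2-C5 close a five-membered ring, C1-C5 drops to a single bond, and N8-N6 drops to a single bond as well. The step drawn here, read from left to right, is a 1,3-dipolar cycloaddition of an azide to an alkene.

From these structures, the forecaster reasoned that the sulfonyl group would lower the empty orbitals of the azide. The ester group should make the alkene a weaker donor. The forecaster judged the pairing electronically mismatched, and it expected the barrier to stay above the low values of electron-rich alkenes. For the overall change, the forecaster reasoned that two pi bonds would give way to two sigma bonds. It expected the step to release energy because the product ring would keep a nitrogen-nitrogen double bond. The closed ring and the lost cumulated nitrogen system should offset part of that gain.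

From here on, unless something else is named, barriers are counted from the separated molecules and given in electronic energy, in the gas phase, at ωB97M-V/def2-TZVP//B3LYP-D3(BJ)/def2-SVP. The calculation assigns the step a barrier that comes to 15.6 kcal/mol above the separated molecules, in electronic energy at ωB97M-V/def2-TZVP//B3LYP-D3(BJ)/def2-SVP in the gas phase. The blind forecast of 17.0 kcal/mol for the barrier in electronic energy above the separated molecules at ωB97M-V/def2-TZVP//B3LYP-D3(BJ)/def2-SVP in the gas phase turned out 1.4 kcal/mol too high, which counts as a hit.

Zero-point energy is the vibrational energy that a molecule retains even in its lowest vibrational state. With this term included, the step has a barrier that comes to 17.0 kcal/mol above the separated molecules, in electronic energy with zero-point energy at ωB97M-V/def2-TZVP//B3LYP-D3(BJ)/def2-SVP in the gas phase. The next kind of energy brings a barrier that comes to 16.3 kcal/mol above the separated molecules, in enthalpy at ωB97M-V/def2-TZVP//B3LYP-D3(BJ)/def2-SVP in the gas phase. Passing to free energy gives a barrier that comes to 30.8 kcal/mol above the separated molecules, in free energy (harmonic, 1 atm) at ωB97M-V/def2-TZVP//B3LYP-D3(BJ)/def2-SVP in the gas phase. The barrier, counted from the separated molecules, rises by 15.2 kcal/mol when free energy (harmonic, 1 atm) takes the place of electronic energy at B3LYP-D3(BJ)/def2-SVP in the gas phase. The treatment of the low modes then leads to a barrier that comes to 31.1 kcal/mol above the separated molecules, in free energy (low modes after Grimme, 1 atm) at ωB97M-V/def2-TZVP//B3LYP-D3(BJ)/def2-SVP in the gas phase. A new standard state yields a barrier that comes to 28.9 kcal/mol above the separated molecules, in free energy (harmonic, 1 M) at ωB97M-V/def2-TZVP//B3LYP-D3(BJ)/def2-SVP in the gas phase. With the low modes treated in the same way, the step has a barrier that comes to 29.2 kcal/mol above the separated molecules, in free energy (low modes after Grimme, 1 M) at ωB97M-V/def2-TZVP//B3LYP-D3(BJ)/def2-SVP in the gas phase.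

The step ends with a -26.6 kcal/mol reaction energy between the separate, relaxed molecules of the two sides, in electronic energy at ωB97M-V/def2-TZVP//B3LYP-D3(BJ)/def2-SVP in the gas phase. The blind forecast of -31.0 kcal/mol for the reaction energy in electronic energy between the separate, relaxed molecules of the two sides at ωB97M-V/def2-TZVP//B3LYP-D3(BJ)/def2-SVP in the gas phase turned out 4.4 kcal/mol too low. The path shows a -21.5 kcal/mol reaction energy between the minima at the two ends of the path, in electronic energy at ωB97M-V/def2-TZVP//B3LYP-D3(BJ)/def2-SVP in the gas phase. The geometry method gives a -15.4 kcal/mol reaction energy between the minima at the two ends of the path, in electronic energy at B3LYP-D3(BJ)/def2-SVP in the gas phase.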